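I start with what sits on the reacting atoms. The first molecule is `CC(C)/[CH:2]=[S+:7]/[O-:1]`. C2 carries an isopropyl group and one hydrogen. S7 stands in the middle of the dipole with a formal plus charge, and O1 at its end has a formal minus charge. The second molecule is `CC[C:8](C)=[CH2:9]`. C8 bears a methyl and an ethyl group, and C9 is a bare methylene. I will call C8 the substituted carbon.

Two bonds form, and the fork lies in which alkene carbon goes where. One way joins C2 to C9 and O1 to C8: `CC(C)/[CH:2]=[S+:7]/[O-:1].CC[C:8](C)=[CH2:9]>>CC[C@@:8]1(C)[O:1][S:7][C@@H:2](C(C)C)[CH2:9]1`. The other way joins C2 to C8 and O1 to C9: `CC(C)/[CH:2]=[S+:7]/[O-:1].CC[C:8](C)=[CH2:9]>>CC[C@@:8]1(C)[C@H:2](C(C)C)[S:7][O:1][CH2:9]1`. Either way, C2-S7 drops to a single bond and C8-C9 drops to a single bond. The new ring holds five atoms: C2, S7, O1, C8 and C9.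

Each way comes as an exo and an endo path. With the substituted carbon at oxygen, the exo path gives `CC[C@]1(C)C[C@H](C(C)C)SO1` and the endo path gives `CC[C@]1(C)C[C@@H](C(C)C)SO1`. With the substituted carbon at carbon, the endo path gives `CC[C@]1(C)COS[C@H]1C(C)C` and the exo path gives `CC[C@@]1(C)COS[C@H]1C(C)C`. That makes four paths from one pair of molecules.

The forecaster reasoned that C2 and C8 were the two branched ends. It reasoned that joining them would force two branched centres into one forming bond. The forecaster expected that the occupied orbital of the alkene would have its largest lobe on C9. It thought that the bond between C2 and C9 would develop most easily. The forecaster judged that both paths at oxygen would lie below both paths at carbon. An endo arrangement should gain no attraction and should cost contact. The forecaster expected that exo would lie slightly below endo in each pair.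

What follows is electronic energy at ωB97M-V/def2-TZVP on geometries from B3LYP-D3(BJ)/def2-SVP in the gas phase wherever nothing else is named, with each barrier counted from the separated molecules. On the order of the four barriers, the blind forecast that the barriers would rise in the order the exo substituted carbon at oxygen path, the endo substituted carbon at oxygen path, the exo substituted carbon at carbon path and the endo substituted carbon at carbon path holds as far as the calculation tells them apart: in rising order of the barrier in electronic energy above the separated molecules at ωB97M-V/def2-TZVP//B3LYP-D3(BJ)/def2-SVP in the gas phase: the endo substituted carbon at oxygen path, 16.9 kcal/mol, and the exo substituted carbon at oxygen path, 17.0 kcal/mol, about the same; the endo substituted carbon at carbon path, 24.0 kcal/mol, and the exo substituted carbon at carbon path, 24.1 kcal/mol, about the same.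

Now I put the pair at oxygen side by side. The barrier in electronic energy above the separated molecules at ωB97M-V/def2-TZVP//B3LYP-D3(BJ)/def2-SVP in the gas phase of the exo substituted carbon at oxygen path and that of the endo substituted carbon at oxygen path lie 0.1 kcal/mol apart, which counts as about the same. The endo substituted carbon at oxygen path and the exo substituted carbon at oxygen path lie too close to name a winner.

Then I set the endo substituted carbon at oxygen path beside each path at carbon. The barrier in electronic energy above the separated molecules at ωB97M-V/def2-TZVP//B3LYP-D3(BJ)/def2-SVP in the gas phase of the endo substituted carbon at carbon path lies 7.1 kcal/mol above that of the endo substituted carbon at oxygen path. The barrier in electronic energy above the separated molecules at ωB97M-V/def2-TZVP//B3LYP-D3(BJ)/def2-SVP in the gas phase of the exo substituted carbon at carbon path lies 7.2 kcal/mol above that of the endo substituted carbon at oxygen path. Across all four paths the calculation shows a range of 7.2 kcal/mol between the lowest and the highest value of the barrier in electronic energy above the separated molecules at ωB97M-V/def2-TZVP//B3LYP-D3(BJ)/def2-SVP in the gas phase in the series.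

I look again at the same four saddle points. The calculation also gives a 6.4 kcal/mol barrier in electronic energy above the separated molecules at B3LYP-D3(BJ)/def2-SVP in the gas phase on the exo substituted carbon at oxygen path. Next to it stands a 6.5 kcal/mol barrier in electronic energy above the separated molecules at B3LYP-D3(BJ)/def2-SVP in the gas phase on the endo substituted carbon at oxygen path. For the other orientation I note a 12.4 kcal/mol barrier in electronic energy above the separated molecules at B3LYP-D3(BJ)/def2-SVP in the gas phase on the endo substituted carbon at carbon path. Beside that comes a 12.5 kcal/mol barrier in electronic energy above the separated molecules at B3LYP-D3(BJ)/def2-SVP in the gas phase on the exo substituted carbon at carbon path.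

Now the transition states themselves. Bond orders are Wiberg bond orders in the IAO basis, at B3LYP-D3(BJ)/def2-SVP. The transition state is early in all four paths.

I go through the new bonds path by path. C2-C9 has covered 39% of the way to its product bond order at the transition state of the exo substituted carbon at oxygen path, and O1-C8 has covered 25% of the way to its product bond order. The two forming bonds have made 32% of their change in bond order on average.

The endo partner comes next. C2-C9 has covered 39% of the way to its product bond order at the transition state of the endo substituted carbon at oxygen path, and O1-C8 has covered 25% of the way to its product bond order. The two forming bonds have made 32% of their change in bond order on average.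

Now I switch to the other orientation, where the labels change partners. C2-C8 has covered 38% of the way to its product bond order at the transition state of the endo substituted carbon at carbon path, and O1-C9 has covered 37% of the way to its product bond order. The two forming bonds have made 38% of their change in bond order on average. At the transition state of the endo substituted carbon at carbon path, C2-C8 and O1-C9 are about equally far along.

One path remains. C2-C8 has covered 38% of the way to its product bond order at the transition state of the exo substituted carbon at carbon path, and O1-C9 has covered 38% of the way to its product bond order. The two forming bonds have made 38% of their change in bond order on average. At the transition state of the exo substituted carbon at carbon path, C2-C8 and O1-C9 are about equally far along.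

How evenly do the two forming bonds move on each path? In rising order of the synchronicity at the transition state: the endo substituted carbon at oxygen path, 0.77, and the exo substituted carbon at oxygen path, 0.78, about the same; the endo substituted carbon at carbon path, 0.99, and the exo substituted carbon at carbon path, 1.00, about the same.

Does the mean share of bond order change at the transition state go along with the barrier here?

Among the four paths, in every pair that differs in both, the lower barrier in electronic energy above the separated molecules at ωB97M-V/def2-TZVP//B3LYP-D3(BJ)/def2-SVP in the gas phase goes with the smaller mean share of their change in bond order that the two forming bonds have made at the transition state.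

Next I turn to the separated products. In the calculation, in rising order of the reaction energy in electronic energy between the separate, relaxed molecules of the two sides at ωB97M-V/def2-TZVP//B3LYP-D3(BJ)/def2-SVP in the gas phase: the endo substituted carbon at oxygen path, -38.7 kcal/mol, and the exo substituted carbon at oxygen path, -38.2 kcal/mol, about the same; the endo substituted carbon at carbon path, -31.5 kcal/mol, and the exo substituted carbon at carbon path, -31.3 kcal/mol, about the same.

Does the reaction energy go along with the barrier here?

Among the four paths, in every pair that differs in both, the lower barrier in electronic energy above the separated molecules at ωB97M-V/def2-TZVP//B3LYP-D3(BJ)/def2-SVP in the gas phase goes with the lower reaction energy between the separate, relaxed molecules of the two sides.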